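`COC(=O)c1ccc(/[C:3]([CH3:4])=[CH:2]/[C:9](C)=[O:6])cc1`

A: The bonds to watch are H4-C4 and H4-O6, in this step: `COC(=O)c1ccc(/[C:3]([CH3:4])=[CH:2]/[C:9](C)=[O:6])cc1>>COC(=O)c1ccc([C:3](=[CH2:4])/[CH:2]=[C:9](/C)[OH:6])cc1`. H4-C4 breaks and H4-O6 forms.

B: Where do the other changes fall?

A: Read the drawing. C4 is the methyl carbon on C3, and C3-C2 is the drawn double bond. C9 carries O6 as a carbonyl group. On the right, C4-C3 rises to a double bond, C2-C9 rises to a double bond, C3-C2 drops to a single bond and C9-O6 drops to a single bond. The ring with its ester group stands on C3, and the drawing changes nothing in it. The step drawn here, read from left to right, is a [1,5] sigmatropic shift of hydrogen from a methyl group, cis to the carbonyl group, to the oxygen of an enone or enal, giving a dienol.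

B: Then what is open? How high is the saddle point over the reactant, and which number deserves the name barrier? Does the kind of energy move it, and from where is it counted?

A: Start with the convention. The level here is ωB97M-V/def2-TZVP//B3LYP-D3(BJ)/def2-SVP in the gas phase and the kind of energy electronic energy, save where another is named; a barrier is measured from the reactant at its lowest located minimum. On that footing the step has a 29.0 kcal/mol barrier at ωB97M-V/def2-TZVP//B3LYP-D3(BJ)/def2-SVP in the gas phase, in electronic energy, above the reactant at its lowest located minimum.

B: Take the corrections one at a time, from the bare electronic energy. What does zero-point energy do?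

A: With zero-point energy included, the step has a 26.3 kcal/mol barrier at ωB97M-V/def2-TZVP//B3LYP-D3(BJ)/def2-SVP in the gas phase, in electronic energy with zero-point energy, above the reactant at its lowest located minimum.

B: And enthalpy?

A: Enthalpy brings a 25.6 kcal/mol barrier at ωB97M-V/def2-TZVP//B3LYP-D3(BJ)/def2-SVP in the gas phase, in enthalpy, above the reactant at its lowest located minimum.

B: Now the free energy. What is that quantity, exactly?

A: The free energy of activation is the difference in Gibbs free energy between the transition state and the reactant, the quantity that enters the rate of the step through transition state theory. For this step the calculation has a 27.6 kcal/mol barrier at ωB97M-V/def2-TZVP//B3LYP-D3(BJ)/def2-SVP in the gas phase, in free energy (harmonic, 1 atm), above the reactant at its lowest located minimum.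

B: The harmonic treatment of the low modes is one choice. What does the treatment after Grimme give?

A: That treatment gives a 27.2 kcal/mol barrier at ωB97M-V/def2-TZVP//B3LYP-D3(BJ)/def2-SVP in the gas phase, in free energy (low modes after Grimme, 1 atm), above the reactant at its lowest located minimum.

B: And the standard state?

A: Under the other standard state, the harmonic treatment gives a 27.6 kcal/mol barrier at ωB97M-V/def2-TZVP//B3LYP-D3(BJ)/def2-SVP in the gas phase, in free energy (harmonic, 1 M), above the reactant at its lowest located minimum, and the treatment after Grimme gives a 27.2 kcal/mol barrier at ωB97M-V/def2-TZVP//B3LYP-D3(BJ)/def2-SVP in the gas phase, in free energy (low modes after Grimme, 1 M), above the reactant at its lowest located minimum.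

B: From where is each of these counted?

A: Each starts from the zero named at the outset. The minimum at the reactant end of the path is a starting point of its own. Counted from it, the step has a 28.9 kcal/mol barrier at ωB97M-V/def2-TZVP//B3LYP-D3(BJ)/def2-SVP in the gas phase, in electronic energy, above the minimum at the reactant end of the path.

B: Where does the step lead?

A: The path ends at the dienol `C=C(/C=C(/C)O)c1ccc(C(=O)OC)cc1`. The step has a reaction energy of 8.8 kcal/mol at ωB97M-V/def2-TZVP//B3LYP-D3(BJ)/def2-SVP in the gas phase, in electronic energy, between the minima at the two ends of the path. The step also shows a reaction energy of 10.3 kcal/mol at B3LYP-D3(BJ)/def2-SVP in the gas phase, in electronic energy, between the minima at the two ends of the path.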